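Which groups sit on or next to the reacting atoms of `COC(=O)c1ccc([C@H:8]([CH3:9])[O:2][C:5](C)=[O:4])cc1>>COC(=O)c1ccc([CH:8]=[CH2:9])cc1.C[C:5](=[O:2])[OH:4]`? C8 is a benzylic carbon: it carries one hydrogen, the methyl carbon C9, the oxygen O2 and a benzene ring. That ring bears a methyl ester group para to C8. C9 is a methyl carbon with three hydrogens, H9 among them, and its one bond to a heavy atom goes to C8. O2 links C8 to C5. C5 is the carbonyl carbon of an acetate group: it carries a methyl group, the single bond to O2 and the double bond to O4.

The step drawn here, read from left to right, is an ester pyrolysis (syn elimination of an acid from a carboxylic or carbonic ester).

What are the molecules on each side? On the left stands one molecule, the acetate ester `COC(=O)c1ccc([C@H](C)OC(C)=O)cc1`. On the right stand two: `C=Cc1ccc(C(=O)OC)cc1`, a benzene ring with a vinyl group para to the same methyl ester group, and acetic acid, `CC(=O)O`.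

Which bonds form and which break? One bond forms, H9-O4. Two bonds break, H9-C9 and C8-O2. H9 thus passes from the methyl carbon to the carbonyl oxygen of the acetate group, and the acetate group leaves C8.

Which bonds change their order? C9-C8 rises to a double bond, and this pair of carbons is the vinyl group of the product. Within the acetate group, O2-C5 rises to a double bond and C5-O4 drops to a single bond. The two oxygens therefore swap roles: O2, the ester oxygen on the left, is the carbonyl oxygen of the acid on the right, and O4, the carbonyl oxygen on the left, is the hydroxyl oxygen on the right.

Which atoms make up the reacting ring? At the saddle point the reacting atoms form a ring of six atoms, running from C8 to O2, C5, O4, H9 and C9, and back to C8.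

What stays in place on these atoms? C8 keeps its hydrogen and the benzene ring, C9 keeps its two other hydrogens, and C5 keeps its methyl group. C8 is drawn as a stereocentre in the reactant and as an alkene carbon in the product. The methyl ester group stands outside the reacting atoms and is drawn alike on both sides.

A bond's progress is the share made of its change in Wiberg bond order from end to end of the path; the energies, electronic, in the gas phase, at B3LYP-D3(BJ)/def2-SVP, count from the minimum at the reactant end of the path. 41.3 kcal/mol up to the saddle point, +8.6 kcal/mol from end to end of the path. At the saddle point H9-O4 measures 1.37 Å (bond order 0.32), H9-C9 measures 1.27 Å (bond order 0.52) and C8-O2 measures 2.12 Å (bond order 0.29). On the mean the three forming and breaking bonds have come 51% of their way at the saddle point; the 68 steps of its class computed alike show a median of 53%, eight of ten between 50% and 55%: this step lies at the lower edge of that span, within a point of its end. Cut in two at their median reaction energy, +9.2 kcal/mol, these steps part so: the less uphill half has its saddle points at a median of 52%, the other half at 54%: 2 points apart, the less uphill half the less far along, but step by step the tie is weak (a correlation of +0.36 between reaction energy and progress; under +0.50): in this class the two halves do not part clearly; this step is of the less uphill half. Three classes computed alike, in the order of their median reaction energies, each with that median and with the median of how far the bonds have come at its saddle points: 206 steps of the kind a loss of carbon dioxide from a dioxazolone to an isocyanate (the Lossen type): -46.1 kcal/mol, 45%; 55 steps of the kind a 4 pi electrocyclic ring closure of a pentadienyl cation: -19.9 kcal/mol, 29%; this step's own class, 68 steps: +9.2 kcal/mol, 53%. On a next step of this step's class allow for 3 points to either side of the class's median: eight of ten or more of its steps lie within that.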